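Which bonds have to be made and which have to give way in the step `[CH:6]#[N+:2][O-:3].CN(C)[C:4]#[N:9]>>CN(C)[c:4]1[o:3][n:2][cH:6][n:9]1`?

The step drawn here, read from left to right, is a 1,3-dipolar cycloaddition of a nitrile oxide to a nitrile.

C6-N9 and O3-C4 are the two new bonds, and no bond is drawn as broken outright. The triple bonds C6-N2 and N9-C4 each drop to a double bond. On the left stand two separate molecules. The nitrile oxide is a chain of three heavy atoms: C6, which carries one hydrogen, then N2 with a formal positive charge, then O3 with a formal negative charge. In the nitrile, C4 is triple-bonded to N9 and carries a dimethylamino group, whose nitrogen holds two methyl groups. O3 and N9 are terminal atoms with no substituent. On the right stands one neutral molecule, an oxadiazole: a five-membered ring running C4, O3, N2, C6, N9 and back to C4. N2 and O3 carry no formal charge there.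

All energies are electronic energies in the gas phase; both levels are run on one set of geometries, from B3LYP-D3(BJ)/def2-SVP; a reaction energy is the difference between the separate, relaxed molecules of the two sides. For this step the calculation gives a reaction energy of -64.6 kcal/mol at B3LYP-D3(BJ)/def2-SVP and of -58.8 kcal/mol at B3LYP-D3(BJ)/def2-TZVP; that is a shift of +5.8 kcal/mol. For this class (66 counted steps), the shift has its median at +5.7 kcal/mol; +4.7 kcal/mol to +6.2 kcal/mol holds eight of ten; among those counted, this step lies inside that span. For a further step of this class, the reaction energy at B3LYP-D3(BJ)/def2-TZVP is estimated as the one at B3LYP-D3(BJ)/def2-SVP plus 5.7 kcal/mol, give or take 1.0 kcal/mol (how far that span reaches from its median); such a margin covers the move from one level to the other and says nothing of the error left at the second. Applied to this step, the rule turns -64.6 kcal/mol into -58.9 kcal/mol (plus 5.7 kcal/mol); at B3LYP-D3(BJ)/def2-TZVP the calculation gives -58.8 kcal/mol, a gap of 0.1 kcal/mol, inside the margin.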